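The bonds to be made and broken stand in `COC(OC)[N+:6](=[CH2:7])[CH-:2]/[CH:9]=[C:8](/C)[CH3:5]>>COC(OC)[N:6]([CH3:7])/[CH:2]=[CH:9]\[C:8](C)=[CH2:5]`: H5-C7 forms and H5-C5 breaks. The step drawn here, read from left to right, is a [1,6] shift of hydrogen from a methyl group, cis to the dipole on the far carbon of the vinyl group, to the methylene end of a vinyl azomethine ylide, giving an N-methyl-1-aminodiene.

In the reactant, N6 carries the formal positive charge, is joined by a double bond to the methylene carbon C7, and also bears a dimethoxymethyl group. C2, bound to N6, carries the formal negative charge. From C2 the chain runs to C9, which is joined by a double bond to C8, and C8 bears two methyl groups, one of them the C5 group that holds H5. H5 thus passes between the two ends of the chain C5, C8, C9, C2, N6, C7. The drawn bonds along that chain rearrange as well: C5-C8 rises to a double bond, C9-C2 rises to a double bond, C8-C9 drops to a single bond and N6-C7 drops to a single bond. The product shows neither formal charge, and C7 has become a methyl carbon on N6.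

The saddle point and the minima on both sides were optimised at B3LYP-D3(BJ)/def2-SVP, and each other level is a single point on those geometries. How high is the barrier for the passage of H5 at each level? How far apart do the levels place it? What is the reaction energy at each of them?

As the convention for this step, the level is B3LYP-D3(BJ)/def2-SVP in the gas phase, the energies are given in electronic energy and a barrier is counted from the reactant at its lowest located minimum, unless something else is named. With the basis set kept, from B3LYP-D3(BJ)/def2-SVP to B3LYP/def2-SVP//B3LYP-D3(BJ)/def2-SVP the barrier, counted from the reactant at its lowest located minimum, rises by 2.5 kcal/mol; both barriers are in electronic energy in the gas phase. With the basis set changed, from B3LYP-D3(BJ)/def2-SVP to B3LYP-D3(BJ)/def2-TZVP//B3LYP-D3(BJ)/def2-SVP the barrier, counted from the reactant at its lowest located minimum, rises by 2.1 kcal/mol; both barriers are in electronic energy in the gas phase. Changing functional and basis set at once, from B3LYP-D3(BJ)/def2-SVP to PBE0-D3(BJ)/def2-TZVP//B3LYP-D3(BJ)/def2-SVP the barrier, counted from the reactant at its lowest located minimum, moves by 0.3 kcal/mol: the two values count as about the same; both barriers are in electronic energy in the gas phase.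

Now the barriers themselves. H5 crosses from C5 to C7 over a 6.3 kcal/mol barrier in electronic energy above the reactant at its lowest located minimum at B3LYP-D3(BJ)/def2-SVP in the gas phase. The single point with the basis set kept returns an 8.8 kcal/mol barrier in electronic energy above the reactant at its lowest located minimum at B3LYP/def2-SVP//B3LYP-D3(BJ)/def2-SVP in the gas phase. The single point with the changed basis set returns an 8.4 kcal/mol barrier in electronic energy above the reactant at its lowest located minimum at B3LYP-D3(BJ)/def2-TZVP//B3LYP-D3(BJ)/def2-SVP in the gas phase. The single point that changes both functional and basis set returns a 6.6 kcal/mol barrier in electronic energy above the reactant at its lowest located minimum at PBE0-D3(BJ)/def2-TZVP//B3LYP-D3(BJ)/def2-SVP in the gas phase.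

The other end of the path is the product, with its new methyl group on N6 and its diene chain. For the whole step, the calculation gives a reaction energy that comes to -23.2 kcal/mol in electronic energy between the reactant and the product, each at its lowest located minimum at B3LYP-D3(BJ)/def2-SVP in the gas phase. Beside it stands a reaction energy that comes to -21.5 kcal/mol in electronic energy between the reactant and the product, each at its lowest located minimum at B3LYP/def2-SVP//B3LYP-D3(BJ)/def2-SVP in the gas phase. Next comes a reaction energy that comes to -22.8 kcal/mol in electronic energy between the reactant and the product, each at its lowest located minimum at B3LYP-D3(BJ)/def2-TZVP//B3LYP-D3(BJ)/def2-SVP in the gas phase. The series ends with a reaction energy that comes to -23.0 kcal/mol in electronic energy between the reactant and the product, each at its lowest located minimum at PBE0-D3(BJ)/def2-TZVP//B3LYP-D3(BJ)/def2-SVP in the gas phase.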